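How high is the barrier for `CC(C)[S:7][O:2][CH2:4][C:5]#[C:8]C1CC1>>CC(C)[S@:7](=[O:2])[C:8](C1CC1)=[C:5]=[CH2:4]`, and what does its transition state look like?

The forecaster's first thought was that a sulfenate ester should be a weak arrangement and that a strong sulfur-oxygen double bond in the product should pay for the change. Let us read the drawing before we follow that thought any further. S7 carries the isopropyl group and is bonded to O2. O2 is bonded to the methylene carbon C4, C4 is bonded to C5, and C5 is joined through a triple bond to C8, which bears the cyclopropyl ring. C4-O2 breaks and C8-S7 forms, so S7, O2, C4, C5 and C8 make up a ring of five atoms at the transition state. C8-C5 drops to a double bond, while C5-C4 and O2-S7 each gain double-bond character. As drawn, from left to right, this step is a [2,3]-sigmatropic rearrangement of a propargylic sulfenate to an allenyl sulfoxide.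

Now back to the forecaster and the reasoning from those structures. The forecaster concluded that a strongly downhill step should have a transition state resembling the reactant. It reasoned that the carbon-oxygen bond would be stretched only moderately and that the new carbon-sulfur bond would still be long. The forecaster assumed that the isopropyl group would keep sulfur nucleophilic toward C8. It thought that the cyclopropyl group should leave the approach of sulfur unhindered. The forecaster judged that soft sulfur as the migrating nucleophile should make the shift an easy one. Both lengths were expected to point to an early transition state.

Those are the expectations, so let us now go through the calculation one item at a time. We begin with the energy, your first question. The setting, unless another is named: electronic energy, ωB97M-V/def2-TZVP//B3LYP-D3(BJ)/def2-SVP, the gas phase, with a barrier measured from the reactant at its lowest located minimum. The climb from the sulfenate comes out as a barrier of 23.9 kcal/mol in electronic energy above the reactant at its lowest located minimum at ωB97M-V/def2-TZVP//B3LYP-D3(BJ)/def2-SVP in the gas phase. The blind forecast of 17.0 kcal/mol for the barrier in electronic energy above the reactant at its lowest located minimum at ωB97M-V/def2-TZVP//B3LYP-D3(BJ)/def2-SVP in the gas phase proved 6.9 kcal/mol too low. For the step as a whole the calculation gives a -2.3 kcal/mol reaction energy in electronic energy between the reactant and the product, each at its lowest located minimum at ωB97M-V/def2-TZVP//B3LYP-D3(BJ)/def2-SVP in the gas phase. The forecaster expected a strongly downhill step, but at this level the result lies closer to thermoneutral.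

Your second question takes us to the saddle point, and the two bonds marked in the drawing come next. Take the new bond: the allenyl sulfoxide carries a C8-S7 distance of 1.85 Å at the product end of the path, and the optimised saddle point has a C8-S7 distance of 2.33 Å at the transition state. The forecast of 2.45 Å for C8-S7 proved 0.12 Å too long, which counts as a hit. On the breaking side, the sulfenate starts with a C4-O2 distance of 1.43 Å at the reactant end of the path, and the saddle point has a C4-O2 distance of 1.99 Å at the transition state. The forecast of 1.95 Å for C4-O2 proved 0.04 Å too short, which counts as a hit.

Lengths are one way of looking at this structure, and bond orders and charges are another. The charges are IAO charges and the bond orders are of Wiberg's kind, in the IAO basis, at B3LYP-D3(BJ)/def2-SVP. The remaining bonds of the ring show C5-C4 with a bond order of 1.49 at the transition state, O2-S7 with a bond order of 1.15 and C8-C5 with a bond order of 2.26. For sulfur the calculation places a charge of 0.29 e on S7 at the reactant end of the path beside a charge of 0.66 e on S7 at the transition state. For oxygen the pair is a charge of -0.50 e on O2 at the reactant end of the path and a charge of -0.68 e on O2 at the transition state. The methylene carbon has a charge of -0.05 e on C4 at the reactant end of the path and a charge of -0.17 e on C4 at the transition state.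

Now we can answer how the transition state looks as a whole. Along the path the bonds change in one stage. The two marked bonds stand at C8-S7 with a bond order of 0.39 at the transition state and C4-O2 with a bond order of 0.40. C8-S7 has covered 48% of the way to its product bond order. C4-O2 has covered 58% of the way to its product bond order. On average the two forming and breaking bonds stand at 53% of their change in bond order. The blind forecast that the transition state would be early does not hold: this is a central transition state.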